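Which groups sit on and next to the reacting atoms in `C/[C:8](C1OCCO1)=[S+:5]\[O-:9].O=C[CH:7]=[CH2:1]>>C[C@:8]1(C2OCCO2)[S:5][O:9][C@H:7](C=O)[CH2:1]1`?

The step drawn here, read from left to right, is a 1,3-dipolar cycloaddition of a sulfine (a thiocarbonyl oxide) to an alkene. This sulfine has two forms, and this step starts from the one with the larger group on carbon across from the oxygen; its barrier and reaction energy count from that form alone.

In the sulfine, C8 is double-bonded to S5, and S5 carries O9; as drawn, S5 bears the positive formal charge and O9 the negative one. C8 also holds a methyl group and a dioxolane ring, attached through the ring carbon between its two oxygens. In the partner, acrolein, C7 carries the formyl group and one hydrogen, and C1 is a methylene end, double-bonded to C7.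

Which bonds change, and between which atoms? C8-C1 forms, and O9-C7 forms. C8-S5 drops to a single bond, and C1-C7 drops to a single bond.

What does the product look like? It is a five-membered ring of C8, S5, O9, C7 and C1, with no formal charges. C8 and C7 are its two stereocentres, each drawn with a defined configuration.

What shape does the transition state have? It is exo, with the formyl group as the reference group, and s-cis at the carbonyl group on C7.

The barriers told here are electronic energies, all at B3LYP-D3(BJ)/def2-SVP; each barrier stands above the separated molecules; nothing was optimised in a solvent model: the gas-phase geometries are kept, and the energy in such a model is computed on them as they are. This step has a barrier of 8.5 kcal/mol in the gas phase and one of 10.0 kcal/mol in a conductor-like polarizable continuum model of toluene, a shift of +1.5 kcal/mol with the change of medium. Across the 492 steps counted in this class, the median of the shifts is +1.3 kcal/mol, and +0.7 kcal/mol to +1.9 kcal/mol is the span of eight in ten; this step, itself counted, lies within that span. Should a further step of the class come up, the barrier in the gas phase plus 1.3 kcal/mol serves as the estimate of the one in the conductor-like model of toluene; that estimate has a margin of 0.6 kcal/mol, the farthest that the span runs from its median; the margin is on the shift alone, not on how true the continuum model is. With this step's own numbers the rule reads 8.5 kcal/mol plus 1.3 kcal/mol, or 9.8 kcal/mol; the calculation in the conductor-like model of toluene gives 10.0 kcal/mol, a distance of 0.2 kcal/mol, inside the margin; with nothing added the gap would be 1.5 kcal/mol. Oxidised sulfur needs a larger basis than def2-SVP. On the same geometries the more reliable ωB97M-V/def2-TZVP gives this step a gas-phase barrier of 21.0 kcal/mol.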